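The ring of reacting atoms at the saddle point has five members, drawn from the two molecules of this step: `[CH:6]#[N+:4][NH-:3].C/[CH:1]=[CH:5]/CO>>C[C@@H:1]1[NH:3][N:4]=[CH:6][C@H:5]1CO`. Those five are C6, N4 and N3 of one molecule and C1 and C5 of the other.

The step drawn here, read from left to right, is a 1,3-dipolar cycloaddition of a nitrile imine to an alkene.

What does the nitrile imine bring to that ring? `[CH:6]#[N+:4][NH-:3]` is a chain of three heavy atoms. C6 bears one hydrogen and is joined to N4 by a triple bond. N4 carries a formal positive charge and has a single bond to N3. N3 carries a formal negative charge and bears one hydrogen.

What does the alkene bring? `C/[CH:1]=[CH:5]/CO` has a double bond between C1 and C5, drawn trans. C1 bears a methyl group and one hydrogen. C5 bears a hydroxymethyl group and one hydrogen.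

Which new bonds join the two molecules? C6-C5 forms, linking the carbon end of the chain to the alkene carbon with the hydroxymethyl group. N3-C1 forms, linking the nitrogen end of the chain to the alkene carbon with the methyl group.

What becomes of the multiple bonds? C6-N4 drops to a double bond, and C5-C1 drops to a single bond.

What is new in the product? `C[C@@H:1]1[NH:3][N:4]=[CH:6][C@H:5]1CO` contains a ring of five atoms, closed by the two new bonds. The formal charges on N3 and N4 are gone, and C1 and C5 are now stereocentres.

Counted from the separated molecules; in this class two molecules meet at the saddle point; all at B3LYP-D3(BJ)/def2-SVP in the gas phase, the geometries and harmonic frequencies too. Added here is the change in zero-point energy, the energy that a molecule's vibrations keep even at absolute zero. The barrier goes from 4.0 kcal/mol in electronic energy to 5.6 kcal/mol with zero-point energy: by +1.6 kcal/mol. 176 reactions counted for the class: a median correction of +1.4 kcal/mol, four in five between +0.8 kcal/mol and +1.6 kcal/mol. Among these reactions a correction of +1.4 kcal/mol brought the electronic barrier to the one with zero-point energy, within a margin of 0.6 kcal/mol, in at least four cases in five. 4.0 kcal/mol plus 1.4 kcal/mol makes 5.4 kcal/mol; computed: 5.6 kcal/mol; the gap, 0.2 kcal/mol, lies inside the margin.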